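What sits on the reacting atoms of `O=c1o[c:9](C(F)(F)F)[cH:4][cH:8][cH:6]1.FC(F)(F)[C:2]#[CH:1]>>O=C1O[C@@:9]2(C(F)(F)F)[CH:4]=[CH:8][C@@H:6]1[CH:1]=[C:2]2C(F)(F)F`? You find a trifluoromethyl group on C9 and another on C2, a hydrogen on C6 and a hydrogen on C1. The step drawn here, read from left to right, is a Diels-Alder reaction of a 2-pyrone with an alkyne.

Take the left side. The pyrone is a ring of six members, five carbons and one oxygen, and one ring carbon carries a carbonyl oxygen. Within that ring, C9 is bonded to the ring oxygen and C6 to the carbonyl carbon, while C4 and C8, each with one hydrogen, link C9 to C6. The alkyne has its triple bond at C1-C2, with C1 as the terminal carbon.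

What is new on the right? Two bonds form: C6-C1 and C9-C2. C9-C2 joins the two carbons that carry trifluoromethyl groups, so these groups stand on adjacent carbons in the product.

And what is gone? No bond breaks as drawn; the change lies in the multiple bonds. Draw the pyrone with double bonds at C4-C9 and C6-C8: each of these drops to a single bond, and C8-C4 rises to a double bond. C1-C2, a triple bond on the left, is a double bond on the right.

What, then, is the product? It is one bridged bicyclic molecule with C9 and C6 as bridgeheads. Three bridges of two atoms each link them: the ring oxygen with the carbonyl carbon, C4 with C8, and C2 with C1. Both bridgeheads are drawn as stereocentres.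

Each reaction energy is taken between the separate, relaxed molecules of the two sides; all energies are electronic energies in the gas phase; one set of geometries, optimised at B3LYP-D3(BJ)/def2-SVP, serves both levels. For this step the calculation gives a reaction energy of -38.9 kcal/mol at M06-2X/def2-TZVP and of -43.3 kcal/mol at ωB97M-V/def2-TZVP; the shift is -4.4 kcal/mol. For this class (389 counted steps), shifts run from -5.9 kcal/mol to -4.3 kcal/mol in eight cases of ten, with a median of -4.9 kcal/mol; this step is among those counted and lies inside that span. As to a further step of the class, its reaction energy at M06-2X/def2-TZVP less 4.9 kcal/mol stands for the one at ωB97M-V/def2-TZVP, allowing 1.0 kcal/mol, as far as that span reaches from the median; the margin tells how well the one level can stand in for the other in this class, not how accurate either is. Applied to this step, the rule turns -38.9 kcal/mol into -43.8 kcal/mol (less 4.9 kcal/mol); the calculation at ωB97M-V/def2-TZVP has -43.3 kcal/mol, a gap of 0.5 kcal/mol, inside the margin.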